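`c1coc(/[CH:6]=[CH:5]\[CH2:7][N:9]=[N+:3]=[N-:8])c1>>c1coc([C@@H:6]([N:8]=[N+:3]=[N-:9])[CH:5]=[CH2:7])c1`

`CC(C)(C)/[CH:6]=[CH:5]\[CH2:7][N:9]=[N+:3]=[N-:8]>>CC(C)(C)[C@H:6]([CH:5]=[CH2:7])[N:8]=[N+:3]=[N-:9]`

The two reactions drawn here belong to one class: read from left to right, each is a [3,3]-sigmatropic shift of an allylic azide (Winstein rearrangement).

The two structures differ in one group: the 2-furyl member bears a 2-furyl ring on C6, and the tert-butyl member bears a tert-butyl group on that atom. The furan ring has five atoms, four carbons and one oxygen, and is attached through the carbon next to the oxygen. The tert-butyl group is a quaternary carbon carrying three methyl groups. Each reactant is an allylic azide: C6 is doubly bonded to C5 in a cis alkene, C5 is singly bonded to the methylene carbon C7, and C7 holds the azide through N9, whose chain runs on through N3 to the terminal N8. In both reactions the bond N8-C6 forms and the bond N9-C7 breaks. In the same step, C5-C6 drops to a single bond and C7-C5 rises to a double bond. The changed group stands directly on C6, an atom at which a new bond forms. Each product is an allylic azide as well: C6 holds the changed group, the azide through N8, and a vinyl group made up of C5 and C7, with N9 as the terminal nitrogen.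

Two barriers that lie 1.0 kcal/mol or less apart count as too close to call; both levels use one set of geometries, optimised at B3LYP-D3(BJ)/def2-SVP; electronic energy and the gas phase apply to every barrier here; either member's barrier starts from the reactant at its lowest located minimum. For the 2-furyl member the barrier at M06-2X/def2-TZVP is 30.3 kcal/mol, for the tert-butyl member it is 27.0 kcal/mol; the tert-butyl member's is the lower by 3.3 kcal/mol. The 2-furyl member's barrier stands at 29.3 kcal/mol and the tert-butyl member's at 26.4 kcal/mol at ωB97M-V/def2-TZVP, a gap of 2.9 kcal/mol with the tert-butyl member as the lower. The change from M06-2X/def2-TZVP to ωB97M-V/def2-TZVP moves the 2-furyl member's barrier by -1.0 kcal/mol and the tert-butyl member's by -0.6 kcal/mol; the gap, the tert-butyl member's barrier less the 2-furyl member's, goes from -3.3 kcal/mol to -2.9 kcal/mol: a move of 0.4 kcal/mol. Across 107 counted pairs of 83 reactions in this class, the sizes of the moves have these medians: 0.9 kcal/mol for a barrier, 0.3 kcal/mol for a gap; for eight of ten gaps the move is 0.4 kcal/mol or less; of the 89 pairs whose gap is called at M06-2X/def2-TZVP, the order at ωB97M-V/def2-TZVP is the same in 89, the reverse in none and too close to call in none; the count takes in this pair too. As for a further pair of this class, the gap at ωB97M-V/def2-TZVP is usually found within 0.4 kcal/mol of the gap at M06-2X/def2-TZVP; the barriers themselves move at least twice as far: 0.9 kcal/mol in the median against 0.3 kcal/mol; these numbers leave aside how near either level comes to the truth. With 0.4 kcal/mol, the move of this pair's gap lies within the allowance of 0.4 kcal/mol; and the order stands: the lower barrier is the tert-butyl member's at M06-2X/def2-TZVP and at ωB97M-V/def2-TZVP.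

How often such an estimate holds was counted on some computed cases of the class; for further cases it may hold less often.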